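`Br[C:4]1=[CH:6][C@H:3]2O[C@@H:5]1[CH:1]=[CH:2]2`

The bonds that have to be broken are C3-C2 and C5-C1, in the reaction as drawn: `Br[C:4]1=[CH:6][C@H:3]2O[C@@H:5]1[CH:1]=[CH:2]2>>Br[c:4]1[cH:6][cH:3]o[cH:5]1.[CH:2]#[CH:1]`. As drawn, from left to right, this step is a retro-Diels-Alder loss of an alkyne from a 7-oxanorbornadiene to a furan. The reactant `Br[C:4]1=[CH:6][C@@H:3]2[CH:2]=[CH:1][C@H:5]1O2` is a bicyclic skeleton with two bridgehead carbons, C3 and C5, each bearing one hydrogen. Three bridges join these two atoms. The first is the single oxygen, bonded to both bridgeheads. The second consists of C6 and C4, joined by a double bond: C6 is bonded to C3 and carries one hydrogen, and C4 is bonded to C5 and carries the bromine. The third consists of C1 and C2, also joined by a double bond: C1 is bonded to C5, C2 is bonded to C3, and each carries one hydrogen. Bromine is the sole substituent on the skeleton, and every other carbon apart from C4 bears hydrogen. The drawn structure has two stereocentres, C3 and C5. Its rings as drawn are a six-membered ring of carbon atoms and two five-membered rings that share the oxygen. Breaking C3-C2 and C5-C1 releases C1 and C2 as the alkyne `[CH:2]#[CH:1]`, in which C1-C2 is a triple bond and each carbon keeps its hydrogen. The other fragment is the furan `Br[c:4]1[cH:6][cH:3]o[cH:5]1`, whose five-membered ring holds the oxygen, C3, C6, C4 and C5. In this ring C3-C6 rises to a double bond, C4-C5 rises to a double bond, and C6-C4 drops to a single bond. C3 and C5 now stand next to the oxygen, each with its one hydrogen, and the bromine on C4 stands one carbon away from the oxygen. On geometries from B3LYP-D3(BJ)/def2-SVP throughout: electronic energies in the gas phase, with barriers from the reactant at its lowest located minimum. 37.5 kcal/mol at B3LYP/def2-SVP, 37.3 kcal/mol at B3LYP-D3(BJ)/def2-SVP: this step's barrier moves by -0.2 kcal/mol between the two. Among the 193 steps of its class computed alike the median move is 0.0 kcal/mol; between -0.5 kcal/mol and +0.7 kcal/mol lie eight of ten: this step lies inside that span. The class's median move, 0.0 kcal/mol, is small: what counts on a next step of this class computed alike is the allowance: the barrier at B3LYP/def2-SVP with the median added came within 0.7 kcal/mol of the barrier at B3LYP-D3(BJ)/def2-SVP in eight of ten or more of these steps. For this step the sum is 37.5 kcal/mol and the barrier at B3LYP-D3(BJ)/def2-SVP 37.3 kcal/mol: 0.2 kcal/mol apart, within the allowance; taken as it is, the barrier at B3LYP/def2-SVP misses that at B3LYP-D3(BJ)/def2-SVP by 0.2 kcal/mol; this step is itself among the 193 steps counted.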